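The forecaster thought of one thing on seeing the structures: a hydrogen that has to cross inside a ring of four atoms. I start from the same drawing.

The reactant is `O[c:3]1[nH][cH:8][c:9]([CH3:4])[n:7]1`. A methyl group, C4, hangs on the ring carbon C9. The ring nitrogen N7 is bonded to that same C9. The product is `O[C+:3]1N[CH-:8][C:9](=[CH2:4])[NH:7]1`. I read off what must happen. C4-H4 breaks. N7-H4 forms. As drawn, C4-C9 rises to a double bond. The product drawing carries a formal negative charge on C8 and a formal positive charge on C3. The reacting atoms H4, C4, C9 and N7 close a ring of four atoms at the transition state.

Now the forecast. The forecaster reasoned that the migrating hydrogen would have to bridge two atoms held at an angle away from linear. It reasoned that neither of the two bonds to H4 could then be well aligned at the saddle point. Such a shift should therefore be costly. The forecaster judged that the bonds of the methyl group to hydrogen would be strong. The forecaster argued that the charge-separated product should lie high above the reactant. A climb of that kind should put the transition state late. The forecaster expected the bond from carbon to hydrogen to be considerably stretched there, and it expected the bond from nitrogen to hydrogen to be close to made. The forecaster concluded that the barrier should stand only somewhat above the reaction energy.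

I commit to that picture and go to the geometry. At the start the calculation gives C4-H4 measuring 1.10 Å at the reactant end of the path. At the saddle point it gives 1.16 Å for N7-H4 and 1.82 Å for C4-H4 at the transition state. At the other end it gives N7-H4 measuring 1.01 Å at the product end of the path. The saddle point has a single imaginary frequency of 1438i cm-1. What moves in that mode? The calculation says that of the stretching of the two forming and breaking bonds in the imaginary mode, C4-H4 makes up 68%.

Next, how far have the bonds gone? A convention is needed: charges are IAO charges and bond orders are Wiberg bond orders in the IAO basis, at B3LYP-D3(BJ)/def2-SVP. The calculation finds a bond order of 0.29 for C4-H4 at the transition state and a bond order of 0.59 for N7-H4. By this count, the two forming and breaking bonds have made 68% of their change in bond order on average. On the sequence, along the path C4-H4 and N7-H4 change together. And along the path the bonds change in one stage.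

Where does the charge sit? I look at the carbon that gives up the hydrogen. The calculation starts with C4 with a charge of -0.39 e at the reactant end of the path. At the saddle point it has C4 with a charge of -0.67 e at the transition state and H4 with a charge of 0.26 e.

Now the energies. Again a convention: barriers are counted from the minimum at the reactant end of the path; unless something else is named they are given in electronic energy, in the gas phase, at ωB97M-V/def2-TZVP//B3LYP-D3(BJ)/def2-SVP. The calculation gives a reaction energy of 61.9 kcal/mol in electronic energy between the minima at the two ends of the path at ωB97M-V/def2-TZVP//B3LYP-D3(BJ)/def2-SVP in the gas phase. For the climb it gives a barrier of 86.6 kcal/mol in electronic energy above the minimum at the reactant end of the path at ωB97M-V/def2-TZVP//B3LYP-D3(BJ)/def2-SVP in the gas phase.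

I go through the guesses one at a time. On the height: the blind forecast of 68.0 kcal/mol for the barrier in electronic energy above the minimum at the reactant end of the path at ωB97M-V/def2-TZVP//B3LYP-D3(BJ)/def2-SVP in the gas phase came out 18.6 kcal/mol too low. On the place of the saddle point along the path: the blind forecast that the transition state would be late holds: the saddle point is late. On the new bond: the blind forecast of 1.30 Å for N7-H4 at the transition state came out 0.14 Å too long, which counts as a hit. On the bond that is given up: the forecast of 1.42 Å for C4-H4 came out 0.40 Å too short.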